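Start with what is drawn and trust nothing else: `N#Cc1cccc([CH2:8][OH:4])c1.CC(C)[CH:7]=[O:9]>>N#Cc1cccc([CH:8]=[O:4])c1.CC(C)[CH2:7][OH:9]`. C8 carries O4, which holds H4; C8 also carries H8 and is attached to a benzene ring, and that ring bears a cyano group meta to C8. C7 is the carbon of an aldehyde group, doubly bonded to O9, and it carries an isopropyl group.

As drawn, from left to right, this step is an uncatalysed transfer of two hydrogens from an alcohol to a carbonyl group.

Read off the drawing, H8 leaves C8 for C7, and H4 leaves O4 for O9. H8-C7 and H4-O9 form, H8-C8 and O4-H4 break, C8-O4 rises to a double bond and C7-O9 drops to a single bond.

What might a reader of these structures look for? The forecaster reasoned that no metal or acid would be there to polarise the carbonyl group, and it reasoned that H8 would have to move toward a largely neutral C7. The forecaster judged that this would make the barrier costly. The forecaster reasoned that the shift of H4 between the two oxygens would be the cheap, soft motion. It expected H4 to stand near O9 already in the complex. The forecaster concluded that H4-O9 would change before H8-C7, and it reasoned that H8-C7 would need heavier atoms to move. The forecaster reasoned that the exchange would be close to thermoneutral, and it concluded that the transition state should be central. It expected a single saddle point with no intermediate, so that the path would run in one stage.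

A sceptic wants the atoms themselves, so on to H8 and H4. Unless something else is named, an energy here is an electronic energy at B3LYP-D3(BJ)/def2-SVP in the gas phase, and a barrier is counted from the complex of the two partners. Charges are IAO charges and bond orders are Wiberg bond orders in the IAO basis.

How far does H8 stand from C7, and H4 from O9, near the start? 3% into the stretch of the path in which the bonds change, the electronic energy at B3LYP-D3(BJ)/def2-SVP in the gas phase stands at 11.2 kcal/mol above the complex of the two partners; H8-C7 is 1.94 Å long (bond order 0.05), H4-O9 is 1.62 Å long (0.11), H8-C8 is 1.11 Å long (0.88), O4-H4 is 0.98 Å long (0.76).

Where does the transition state lie? The transition state comes at 46% of the stretch of the path in which the bonds change. The blind forecast that the transition state would be central holds: judged by how far the bond changes have come, the transition state is central.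

How high is it? In the calculation the saddle point carries a barrier of 29.1 kcal/mol in electronic energy above the complex of the two partners at B3LYP-D3(BJ)/def2-SVP in the gas phase. Beside it stands a barrier of 35.7 kcal/mol in electronic energy above the complex of the two partners at ωB97M-V/def2-TZVP//B3LYP-D3(BJ)/def2-SVP in the gas phase. As for the height, the blind forecast of 38.0 kcal/mol for the barrier in electronic energy above the complex of the two partners at B3LYP-D3(BJ)/def2-SVP in the gas phase lies 8.9 kcal/mol over the calculated value.

What of H8-C8 and O4-H4, the two bonds that break? Along the path H8-C8 and O4-H4 change together.

And the two bonds that form, H4-O9 and H8-C7? The blind forecast that H4-O9 would change before H8-C7 along the path stays open: the calculation does not settle it.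

What do all four bonds to H8 and H4 look like beyond the transition state? 51% into the stretch of the path in which the bonds change, the electronic energy at B3LYP-D3(BJ)/def2-SVP in the gas phase stands at 26.8 kcal/mol above the complex of the two partners; H8-C7 is 1.26 Å long (bond order 0.59), H4-O9 is 1.09 Å long (0.55), H8-C8 is 1.44 Å long (0.33), O4-H4 is 1.29 Å long (0.32). At 51% of that stretch the path is not yet at its end: the energy there lies 25.3 kcal/mol above the minimum at the product end of the path. The calculation gives a reaction energy in electronic energy between the minima at the two ends of the path at B3LYP-D3(BJ)/def2-SVP in the gas phase that comes to 1.5 kcal/mol.

How many stages does the path have? The blind forecast that the path would run in one stage holds: the path has a single stage.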